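`COC(OC)/[CH:4]=[CH:7]/[CH2:9][O:1][CH:5]=[CH2:2]`

Six atoms carry every change in this step: O1, C5, C2, C4, C7 and C9, which at the saddle point close into a ring of six atoms in a boat shape. In the reactant `COC(OC)/[CH:4]=[CH:7]/[CH2:9][O:1][CH:5]=[CH2:2]` five of the six links of that ring are already present. O1 is bonded to the methylene carbon C9 on one side and to the vinyl carbon C5 on the other; C5 is doubly bonded to the terminal carbon C2; C9 is attached to C7, and C7 is doubly bonded to C4, the carbon that bears the dimethoxymethyl group. The open ends are C2 and C4.

In the product `COC(OC)[C@@H:4]([CH2:2][CH:5]=[O:1])[CH:7]=[CH2:9]` the pattern has moved round by one position. C2-C4 forms. O1-C9 breaks. C5-O1 rises to a double bond, giving the aldehyde group, and C9-C7 rises to a double bond, giving the terminal vinyl group. C2-C5 drops to a single bond, and C7-C4 drops to a single bond. C4 becomes a stereocentre with four different substituents, while the two methoxy groups are drawn the same on both sides of the arrow.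

The structures fix what changes; they fix no energy. How high does this saddle point lie above the reactant? And is that height one number, or does it depend on how it is evaluated? A convention has to come before any value: barriers are counted from the reactant at its lowest located minimum; unless something else is named they are given in electronic energy, in the gas phase, at ωB97M-V/def2-TZVP//B3LYP-D3(BJ)/def2-SVP. Under that convention the calculation places the boat saddle point at a barrier of 37.4 kcal/mol in electronic energy above the reactant at its lowest located minimum at ωB97M-V/def2-TZVP//B3LYP-D3(BJ)/def2-SVP in the gas phase.

What do the other levels give for the same stationary points? Set side by side, on the geometries optimised at B3LYP-D3(BJ)/def2-SVP, the saddle point's and those of the minima on both sides, the barrier in electronic energy above the reactant at its lowest located minimum in the gas phase comes to 31.3 kcal/mol at B3LYP-D3(BJ)/def2-SVP, 29.9 kcal/mol at B3LYP-D3(BJ)/def2-TZVP, 38.9 kcal/mol at M06-2X/def2-TZVP, 37.4 kcal/mol at ωB97X-D/def2-TZVP and 37.4 kcal/mol at ωB97M-V/def2-TZVP. Each value can also be referred to the level of the geometry itself. With the functional kept, going from B3LYP-D3(BJ)/def2-SVP to B3LYP-D3(BJ)/def2-TZVP//B3LYP-D3(BJ)/def2-SVP, in electronic energy in the gas phase, lowers the barrier, counted from the reactant at its lowest located minimum, by 1.4 kcal/mol. With another functional, going from B3LYP-D3(BJ)/def2-SVP to M06-2X/def2-TZVP//B3LYP-D3(BJ)/def2-SVP, in electronic energy in the gas phase, raises the barrier, counted from the reactant at its lowest located minimum, by 7.6 kcal/mol. In the third case, going from B3LYP-D3(BJ)/def2-SVP to ωB97X-D/def2-TZVP//B3LYP-D3(BJ)/def2-SVP, in electronic energy in the gas phase, raises the barrier, counted from the reactant at its lowest located minimum, by 6.1 kcal/mol. These are several answers for one saddle point, and the comparison itself does not single out any of them.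

What remains is the medium, treated by continuum models on the same geometries. For acetonitrile in the first model, going from the gas phase to a conductor-like polarizable continuum model of acetonitrile at B3LYP-D3(BJ)/def2-SVP, in electronic energy, lowers the barrier, counted from the reactant at its lowest located minimum, by 1.2 kcal/mol. In the second model, going from the gas phase to the SMD (solvation model based on density) continuum model of acetonitrile at B3LYP-D3(BJ)/def2-SVP, in electronic energy, moves the barrier, counted from the reactant at its lowest located minimum, by 0.9 kcal/mol, which counts as about the same. For toluene, going from the gas phase to a conductor-like polarizable continuum model of toluene at B3LYP-D3(BJ)/def2-SVP, in electronic energy, moves the barrier, counted from the reactant at its lowest located minimum, by 0.6 kcal/mol, which counts as about the same. Finally, going from the gas phase to the SMD (solvation model based on density) continuum model of toluene at B3LYP-D3(BJ)/def2-SVP, in electronic energy, moves the barrier, counted from the reactant at its lowest located minimum, by 0.6 kcal/mol, which counts as about the same.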